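Two bonds have to change in `N#CC/[CH:5]=[CH:1]/[CH2:6][B:2](Cl)Cl>>N#CC[C@H:5]([CH:1]=[CH2:6])[B:2](Cl)Cl`: B2-C5 forms and B2-C6 breaks. Boron, with its two chlorine atoms, starts on the methylene carbon C6 and ends on C5, the carbon that carries the cyanomethyl chain. Between them stands C1, which stays bonded to both. In the drawing, C1-C5 drops to a single bond and C6-C1 rises to a double bond, and C5 becomes a stereocentre. The step drawn here, read from left to right, is a 1,3-borotropic shift of an allylboron compound.

The saddle point of this step and the minima on both sides were optimised at B3LYP-D3(BJ)/def2-SVP; M06-2X/6-31G(d) and ωB97X-D/def2-SVP enter as single points on those structures. Three questions are open. How high does the barrier for moving boron from C6 to C5 stand at each of these levels? What reaction energy belongs to each? And how far does each single-point barrier lie from the barrier at the level of the optimisation? The answers concern this saddle point and no other.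

Unless something else is named, an energy here is an electronic energy at B3LYP-D3(BJ)/def2-SVP in the gas phase and a barrier is counted from the reactant at its lowest located minimum. For the passage of boron from C6 to C5, the calculation has a 24.7 kcal/mol barrier in electronic energy above the reactant at its lowest located minimum at B3LYP-D3(BJ)/def2-SVP in the gas phase. The first single point gives an 18.7 kcal/mol barrier in electronic energy above the reactant at its lowest located minimum at M06-2X/6-31G(d)//B3LYP-D3(BJ)/def2-SVP in the gas phase. The second single point gives a 22.0 kcal/mol barrier in electronic energy above the reactant at its lowest located minimum at ωB97X-D/def2-SVP//B3LYP-D3(BJ)/def2-SVP in the gas phase.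

Now the step from end to end, reactant to product. The calculation assigns it a 1.7 kcal/mol reaction energy in electronic energy between the reactant and the product, each at its lowest located minimum at B3LYP-D3(BJ)/def2-SVP in the gas phase. The first single point gives a 2.0 kcal/mol reaction energy in electronic energy between the reactant and the product, each at its lowest located minimum at M06-2X/6-31G(d)//B3LYP-D3(BJ)/def2-SVP in the gas phase, and the second gives a 2.4 kcal/mol reaction energy in electronic energy between the reactant and the product, each at its lowest located minimum at ωB97X-D/def2-SVP//B3LYP-D3(BJ)/def2-SVP in the gas phase.

What remains is the gap between each single-point barrier and the barrier at the level of the optimisation, told in the same order of levels. Beginning with the first single point, with B3LYP-D3(BJ)/def2-SVP as the reference, M06-2X/6-31G(d)//B3LYP-D3(BJ)/def2-SVP gives a barrier, counted from the reactant at its lowest located minimum, that is 6.0 kcal/mol lower, in electronic energy in the gas phase. For the second, with B3LYP-D3(BJ)/def2-SVP as the reference, ωB97X-D/def2-SVP//B3LYP-D3(BJ)/def2-SVP gives a barrier, counted from the reactant at its lowest located minimum, that is 2.7 kcal/mol lower, in electronic energy in the gas phase.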